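How high is the barrier when a hydride on cobalt passes to an alkene held by the same metal? The drawing sets out the step:

`[CoH:6]<-1(<-[CH2:4]=[CH:1]1CO[C@]1(Oc2ccccc2OC1)C1NCCN=1)(<-[P:3](c1ccccc1)(c1ccccc1)c1ccccc1)(<-[C-]#[O+])<-[C-:2]#[O+]>>[Co:6](<-[C-]#[O+])(<-[C-:2]#[O+])(<-[P:3](c1ccccc1)(c1ccccc1)c1ccccc1)[C@@H:1](CO[C@@]1(COc2c(O1)cccc2)C1=NCCN1)[CH3:4]`

The drawing shows an insertion of an alkene into a cobalt-hydrogen bond that gives the branched alkyl. The ligands of Co6 at the start include triphenylphosphine and two carbon monoxide ligands. Co6 also carries H6 and the alkene C1-C4, in which C4 is a terminal methylene carbon. C1 bears a methylene group that leads through an ether oxygen to a quaternary carbon, and that carbon lies in a benzodioxane ring and also carries an imidazoline ring. On Co6, P3 starts beside H6, and the alkene starts turned across the bond from Co6 to H6 and must line up on the way. The source of both geometries and energies is OrbMol v2 (a neural network potential); OrbMol v2 approximates ωB97M-V/def2-TZVPD, and a small network taught at that level on like steps corrected energies and geometries alike. All three points were computed with paired spins, as a singlet. Forms with the ligands rearranged were not computed.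

The forecaster was given the structures, the type of step, the method and a remark on the start, but no number. The forecaster took the start as a saturated metal hydride holding its alkene side-on and the end as an unsaturated alkyl, whose open site a contact from the new methyl group or a nearby ring oxygen or nitrogen might partly fill, keeping the energy change near neutral. It judged that two features pushed the energy upward: cobalt on the substituted carbon C1 made a crowded secondary alkyl beside the bulky phosphine, and the barrier had to pay for rotating the alkene, which weakened back-donation. It added that the carbonyl ligands and the phosphine had to reorganise, with P3 shifting away from H6 as the hydrogen migrated. Hydride migration on cobalt, it reasoned, was usually easy, and it settled on a modest barrier, raised by the rotation and the branched regiochemistry, with the product somewhat uphill. For the saddle point it pictured a tight four-centred arrangement in which H6 still clearly touched Co6, with Co6-H6 only slightly stretched and the hydrogen well on its way to C4.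

C4-H6 forms, and Co6-H6 and Co6-C4 pass into an agostic contact. At the end H6 and C4 are held by Co6 in an agostic contact that is not drawn. The zero is the first minimum, in gas-phase electronic energy. The computation gives an activation barrier of 14.0 kcal/mol. The path was followed from a single initial conformer. The guess for the barrier, 13.0 kcal/mol, proved 1.0 kcal/mol too low. The end lies 4.2 kcal/mol above the start. On end minus start the forecaster gave 3.0 kcal/mol, which is 1.2 kcal/mol too low. Electronic energies contain no zero-point energy, and a hydrogen moves in this step.

The geometry of the transfer comes next. Co6-H6 moves from 1.47 Å in the reactant form to 1.49 Å at the saddle and to 1.76 Å in the product form. The guess of 1.55 Å for Co6-H6 in the transition structure ended up 0.06 Å too long. C4-H6 goes from 1.61 Å at the saddle point to 1.16 Å in the product form. For C4-H6 in the transition state the guess was 1.62 Å, 0.01 Å too long. Co6-C4 moves from 2.05 Å through 2.06 Å in the transition structure to 2.21 Å. At the saddle point Co6-C1 is 2.02 Å, in the product form 1.95 Å, and at the transition state C1-C4 reads 1.42 Å; it is 1.40 Å in the reactant form and 1.50 Å in the product form. Two angles describe the ring of Co6, C1, C4 and H6. At the transition state the angle C1-Co6-H6 comes to 81°, and the angle Co6-H6-C4 measures 83° at the saddle. Of the carbonyl ligands, C2 carries a label. Co6-C2 is 1.79 Å in the reactant form, 1.78 Å in the transition state and 1.76 Å in the product form. The drawing fixed which carbon ends on cobalt, and the calculation did not choose it.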